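Bonds to make and break in `C=C/C(C)=[C:2](\[NH+:9]1CCC1)[O-:8].[OH2:6]>>C=C/C(C)=[C:2](\[N:9]1CCC1)[OH:8].[OH2:6]`: H9-O6 and O8-H6 form, H9-N9 and O6-H6 break. The step drawn here, read from left to right, is a proton transfer step of an addition of a nitrogen nucleophile to a heterocumulene (the proton moves in the zwitterion over one relay molecule).

Left side, atom by atom. C2 carries O8 and N9 and has a double bond to the neighbouring carbon, which bears a methyl group and a vinyl group. O8 has a formal negative charge and no hydrogen. N9 has a formal positive charge and holds H9. The ring on that side has four atoms: three carbons and one nitrogen. The partner is one water, with O6 carrying H6. On the right side the former H6 sits on O8, the former H9 sits on O6, and N9 carries no hydrogen; both formal charges are gone. The water on the right holds the same O6 with a different hydrogen, so O6 gives one hydrogen away and takes up another. Two hydrogens move, H6 from O6 to O8 and H9 from N9 to O6. The bonds between heavy atoms are drawn alike on both sides.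

Ground rules for the numbers: unless something else is named, an energy here is an electronic energy at B3LYP-D3(BJ)/ma-def2-SVP (with p functions on hydrogen) in a conductor-like polarizable continuum model of water and a barrier is counted from the complex of the two partners; the geometries were optimised in that medium too. The bond orders are of Wiberg's kind, in the IAO basis.

Where does the transition state lie? The transition state is reached at 51% of the stretch of the path in which the bonds change.

Look at H6 with its two oxygens, O6 and O8, and at H9 with N9 and O6. The point at 49% of the stretch of the path in which the bonds change has an electronic energy at B3LYP-D3(BJ)/ma-def2-SVP (with p functions on hydrogen) in a conductor-like polarizable continuum model of water of 8.3 kcal/mol above the complex of the two partners, with 1.43 Å for H9-O6 (bond order 0.27), 1.11 Å for O8-H6 (0.53), 1.13 Å for H9-N9 (0.61), 1.34 Å for O6-H6 (0.35).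

How high is the barrier? The calculation gives a barrier of 8.3 kcal/mol at B3LYP-D3(BJ)/ma-def2-SVP (with p functions on hydrogen) in a conductor-like polarizable continuum model of water, in electronic energy, above the complex of the two partners. Beside it stands a barrier of 9.4 kcal/mol at ωB97M-V/def2-TZVP//B3LYP-D3(BJ)/ma-def2-SVP (with p functions on hydrogen) in a conductor-like polarizable continuum model of water, in electronic energy, above the complex of the two partners.

How far have the four bonds come at the transition state, taken as a group? At the transition state the four forming and breaking bonds stand, on average, at 49% of their change in bond order; under 40% counts as early and over 60% as late, so it is central; the per cent of the stretch measures something else, the place on the way.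

Do O6-H6 and H9-N9 change at once, or one after the other? Along the path H9-N9 lags behind O6-H6. For those two bonds, O6-H6 is half changed at 45% of the stretch of the path in which the bonds change, and H9-N9 is half changed at 60% of that stretch.

Next, O6 again, the atom that H6 leaves and H9 reaches. The point at 75% of the stretch of the path in which the bonds change has an electronic energy at B3LYP-D3(BJ)/ma-def2-SVP (with p functions on hydrogen) in a conductor-like polarizable continuum model of water of 2.8 kcal/mol above the complex of the two partners, with 1.03 Å for H9-O6 (bond order 0.66), 1.00 Å for O8-H6 (0.68), 1.54 Å for H9-N9 (0.22), 1.53 Å for O6-H6 (0.19). At 75% of that stretch the path is not yet at its end: the energy there lies 3.2 kcal/mol above the minimum at the product end of the path. The step comes with a reaction energy of -0.4 kcal/mol at B3LYP-D3(BJ)/ma-def2-SVP (with p functions on hydrogen) in a conductor-like polarizable continuum model of water, in electronic energy, between the minima at the two ends of the path.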